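How far does the barrier of this step depend on the kind of calculation, and what should I allow for on a next step of its class?

Start with what the drawing shows: `COC[C@H:8]([CH:9]=[CH2:5])[O:6][C:3]#[N:7]>>COC/[CH:8]=[CH:9]\[CH2:5][N:7]=[C:3]=[O:6]`. The step drawn here, read from left to right, is a [3,3]-sigmatropic rearrangement of an allylic cyanate or thiocyanate to an isocyanate or isothiocyanate.

The reactant is an open chain with a stereocentre at C8. That carbon bears one hydrogen, a methoxymethyl group, the oxygen O6 and a vinyl group made up of C9 and C5. O6 carries the cyano group, with C3 as its carbon and N7 as its nitrogen. C9 bears one hydrogen, and C5 is a terminal methylene carbon. The ether oxygen of the methoxymethyl group is not one of the reacting atoms.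

Six atoms take part: C8, O6, C3, N7, C5 and C9. At the saddle point they form a ring of six atoms. The O6-C8 bond breaks and the N7-C5 bond forms, so the cyanate unit loses its link to C8 through oxygen and gains a link to C5 through nitrogen. The other four bonds change order. C3-O6 rises to a double bond, and N7-C3 drops from a triple bond to a double bond. C8-C9 rises to a double bond, and C9-C5 drops to a single bond.

New in the product are the isocyanate group, attached through N7 to the methylene carbon C5, and the carbon-carbon double bond between C8 and C9, drawn cis. C8 now bears one hydrogen and the methoxymethyl group, and it is no longer a stereocentre.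

Gas phase, electronic energies, barriers from the reactant at its lowest located minimum; the geometries come from B3LYP-D3(BJ)/def2-SVP. This step's barrier reads 15.4 kcal/mol at B3LYP-D3(BJ)/def2-SVP and 20.2 kcal/mol at ωB97M-V/def2-TZVP, a move by +4.8 kcal/mol. For that change the class's median is +5.1 kcal/mol over 165 steps computed alike; eight of ten lie between +4.1 kcal/mol and +6.9 kcal/mol; this step lies inside that span. A next step of this class computed alike: its barrier at B3LYP-D3(BJ)/def2-SVP plus the class's median, give or take 1.8 kcal/mol, is what to expect at ωB97M-V/def2-TZVP: it held in eight of ten or more of these steps. For this step the sum is 20.5 kcal/mol and the barrier at ωB97M-V/def2-TZVP 20.2 kcal/mol: 0.3 kcal/mol apart, within the allowance.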